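The bonds at issue, named by the labels of `[CH:7]#[N+:1][CH2-:8].C/[N:9]=[CH:4]/CC(F)F>>C[N:9]1[CH2:8][N:1]=[CH:7][C@H:4]1CC(F)F`, are C7-C4 and C8-N9, which form, and C4-N9, which drops to a single bond. The step drawn here, read from left to right, is a 1,3-dipolar cycloaddition of a nitrile ylide to an imine. The left side holds two molecules. The nitrile ylide is a row of three heavy atoms, C7, N1 and C8, drawn with a triple bond at C7, a formal positive charge on N1 and a formal negative charge on C8. C7 is a terminal carbon bearing one hydrogen, and C8 is a methylene end. The imine has its double bond between C4 and N9. A methyl group stands on N9; on C4 stand one hydrogen and a difluoroethyl group, drawn on the opposite side of the double bond from the methyl group. The right side holds one neutral molecule, a five-membered ring made up of C4, N9, C8, N1 and C7. The triple bond of the ylide stands there as a double bond, the one double bond of the ring, and the formal charges are gone. C4 is drawn in the product as a stereocentre with one defined configuration. Throughout this class two molecules become one; a reaction energy here is the product side's energy less the reactant side's, taken between the separate, relaxed molecules of the two sides; energies, geometries and harmonic frequencies alike come from B3LYP-D3(BJ)/def2-SVP, gas phase; free energies are for ideal gases at 298.15 K, each species at 1 atm. In electronic energy the reaction energy is -61.4 kcal/mol, in free energy -42.1 kcal/mol: this step's correction comes to +19.3 kcal/mol. The entropy term alone comes to +14.4 kcal/mol: the product is one molecule where two moved and turned freely, and that motion is now vibration; beside the entropy term stands +4.9 kcal/mol of zero-point energy and thermal enthalpy. Over 22,021 computed steps of every class in which two molecules become one (up to 28 non-hydrogen atoms), the correction has a median of +18.1 kcal/mol, and four in five lie between +16.1 kcal/mol and +19.7 kcal/mol; where no class is known, add 18.1 kcal/mol to the electronic reaction energy and keep a margin of 2.0 kcal/mol. The margin is too narrow for some kinds of joining, though, whose correction is only about 15 kcal/mol. The 45 steps counted for this class have their median correction at +19.3 kcal/mol, and four in five of the corrections lie between +18.7 kcal/mol and +20.1 kcal/mol; this step's own correction lies inside that range. On a further step of the class the estimate of the reaction energy in free energy is its electronic reaction energy plus 19.3 kcal/mol, give or take 0.8 kcal/mol, that range's farthest reach from its median; such a margin covers the correction alone and says nothing of how accurate either reaction energy is. On this step the coarser rule gives -43.3 kcal/mol against -42.1 kcal/mol computed: 1.2 kcal/mol apart, inside the coarser rule's margin of 2.0 kcal/mol. With the class's median, -61.4 kcal/mol plus 19.3 kcal/mol, the estimate for this step, -42.1 kcal/mol, meets the computed value to the tenth; of the two the class's rule lands nearer.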